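Bonds to make and break in `F[C:7](=[CH2:3])[N-:8][N+:9]#[C:6]c1ccccc1>>F[C:7]1=[N:8][N:9]=[C:6](c2ccccc2)[CH2:3]1`: C6-C3 has to be made, and no atom pair loses its bond outright.

As drawn, from left to right, this step is a 1,5-electrocyclisation of an N-vinyl nitrile imine.

Left side: an open chain of five atoms, C3, C7, N8, N9, C6, with a formal negative charge on N8 and a formal positive charge on N9. C3 is a methylene end, double-bonded to C7. C7 carries the fluorine and links to N8. C6, at the other end of the chain, is triple-bonded to N9 and carries the phenyl group. Right side: a neutral five-membered ring with two neighbouring nitrogens and three carbons, the phenyl group on one ring carbon and the fluorine on another. The new C6-C3 bond joins the two chain ends, the methylene carbon to the carbon bearing the phenyl group. C7-C3 drops to a single bond. N8-C7 rises to a double bond. C6-N9, triple on the left, is drawn double on the right. The formal charges on N8 and N9 are gone from the drawing.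

Reaction energies are differences between the reactant and the product, each at its lowest located minimum; electronic energies in the gas phase are used throughout; both levels are run on one set of geometries, from B3LYP-D3(BJ)/def2-SVP. This step's reaction energy reads -34.2 kcal/mol at B3LYP/def2-SVP and -36.8 kcal/mol at B3LYP-D3(BJ)/def2-SVP: a shift of -2.6 kcal/mol. Over 133 counted steps of this class, the shift has its median at -1.5 kcal/mol; -2.1 kcal/mol to -0.7 kcal/mol holds eight of ten; this step, one of those counted, lies under that span. For a further step of this class, its reaction energy at B3LYP/def2-SVP less 1.5 kcal/mol stands for the one at B3LYP-D3(BJ)/def2-SVP; the margin is 0.8 kcal/mol (how far the span above reaches from its median); such a margin covers the move from one level to the other and says nothing of the error left at the second. On this step: -34.2 kcal/mol less 1.5 kcal/mol gives -35.7 kcal/mol; at B3LYP-D3(BJ)/def2-SVP the calculation gives -36.8 kcal/mol, 1.1 kcal/mol away, outside the margin. On the same geometries the more reliable ωB97M-V/def2-TZVP gives this step a reaction energy of -48.4 kcal/mol.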